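What did the forecaster have to go on? Two drawn molecules, the product, the bonds that change, and the question. It had no geometry, no orbital energy and no computed energy of any kind. The whole step is `CC[C:5](C)=[N+:7]=[N-:6].C1CC1[C:8]#[CH:9]>>CC[C@:5]1(C)[N:7]=[N:6][CH:9]=[C:8]1C1CC1`. For names, partner A is `CC[C:5](C)=[N+:7]=[N-:6]`, which bears C5, N6 and N7, and partner B is `[CH:9]#[C:8]C1CC1`, which bears C8 and C9. Read from the drawing, C5 bears an ethyl and a methyl group and is joined to N7, which in turn is joined to the terminal N6. C8 bears a cyclopropyl ring, and C9 bears only a hydrogen. The bond C5-C8 forms and the bond N6-C9 forms, and the drawing shows no bond that breaks. The product `CC[C@:5]1(C)[N:7]=[N:6][CH:9]=[C:8]1C1CC1` holds a ring of five atoms, and C5 in it carries four different neighbours.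

From this the forecaster reasoned that both new bonds would close in a single ring-forming event. It reasoned that the two alkyl groups should make C5 the nucleophilic end of its molecule. The cyclopropyl group was thought to feed electron density into the alkyne, so the forecaster expected an orbital gap of no special help. The forecaster argued that the meeting of the doubly substituted C5 with the substituted C8 would push the barrier up. Weighing these two effects, it expected a barrier in the middle range for this kind of ring closure. The forecaster inferred that the carbon-carbon bond should be the more advanced of the two at the saddle point, and that the nitrogen-carbon distance should be the longer one. The forecaster also assumed a strong release of energy, and it expected the transition state to stand early, with both new bonds still long.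

What has to be known first? Whether there is one saddle point at all, and what its motion is. In the calculation the path runs in one stage, and the saddle point, whose reacting atoms form a ring of five, carries a single imaginary frequency of 434i cm-1. How is that motion shared out? C5-C8 makes up 55% of the stretching of the two forming bonds in the imaginary mode, and N6-C9 makes up 45% of the stretching of the two forming bonds in the imaginary mode.

Next comes the geometry, one bond at a time. The optimised structure has C5-C8 at 2.30 Å at the transition state, against C5-C8 at 1.51 Å at the product end of the path. On this distance, the blind forecast of 2.30 Å for C5-C8 at the transition state is exactly the calculated value and counts as a hit. The other new bond needs its own check. The same structure shows N6-C9 at 2.28 Å, to be set beside N6-C9 at 1.42 Å at the product end of the path. The blind forecast of 2.45 Å for N6-C9 at the transition state is 0.17 Å longer than the calculated value.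

A distance alone does not say how much bonding is there, and that needs a definition: by bond order is meant the Wiberg bond order in the IAO basis, by charge the IAO charge, at B3LYP-D3(BJ)/def2-SVP. With that fixed, the bond order of C5-C8 at the transition state, 0.27, and that of N6-C9, 0.27, are about the same. Counted against the product, C5-C8 has covered 27% of the way to its product bond order at the transition state, while N6-C9 has covered 24% of the way to its product bond order. On average the two forming bonds stand at 26% of their change in bond order. As to where the saddle point lies along the path, the blind forecast that the transition state would be early holds: this is an early transition state.

Which way does charge move between the two molecules? At the saddle point partner A has given up 0.11 e of charge at the transition state. And the orbitals? Here the gap from the HOMO of partner B to the LUMO of partner A at B3LYP-D3(BJ)/def2-SVP, 5.8 eV, is smaller than the gap from the HOMO of partner A to the LUMO of partner B at B3LYP-D3(BJ)/def2-SVP, 6.3 eV.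

Only now the energies, and before them the convention: the level is ωB97X-D/def2-TZVP//B3LYP-D3(BJ)/def2-SVP in the gas phase and the energies are given in electronic energy, unless something else is named; a barrier is counted from the separated molecules. How much does the step release? The computed answer is a reaction energy in electronic energy between the separate, relaxed molecules of the two sides at ωB97X-D/def2-TZVP//B3LYP-D3(BJ)/def2-SVP in the gas phase that comes to -59.0 kcal/mol. What does reaching the saddle point cost each molecule? The 15.5 kcal/mol of electronic energy to distort partner A, the 10.1 kcal/mol of electronic energy to distort partner B and the electronic interaction energy of -14.8 kcal/mol between them add up to the barrier of 10.8 kcal/mol in electronic energy above the separated molecules at B3LYP-D3(BJ)/def2-SVP in the gas phase. Does a surrounding medium matter? Going from the gas phase to the SMD (solvation model based on density) continuum model of acetonitrile at B3LYP-D3(BJ)/def2-SVP, in electronic energy, raises the barrier, counted from the separated molecules, by 1.4 kcal/mol. How much hangs on the functional is a fair question as well. One other functional yields a barrier in electronic energy above the separated molecules at PBE0-D3(BJ)/def2-TZVP//B3LYP-D3(BJ)/def2-SVP in the gas phase that comes to 12.1 kcal/mol. The value that counts for the comparison is a barrier in electronic energy above the separated molecules at ωB97X-D/def2-TZVP//B3LYP-D3(BJ)/def2-SVP in the gas phase that comes to 15.6 kcal/mol. Regarding that height, the blind forecast of 16.0 kcal/mol for the barrier in electronic energy above the separated molecules at ωB97X-D/def2-TZVP//B3LYP-D3(BJ)/def2-SVP in the gas phase lies 0.4 kcal/mol over the calculated value and counts as a hit.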